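`N#CC[C:5](/[CH:2]=[CH:6]/COC[CH:1]=[CH2:7])=[CH2:4]`

Look first at what hangs on the reacting carbons. C5 carries a cyanomethyl group, and its neighbour C4 is a bare methylene end. C2 carries only a hydrogen. C6 and C1 each hold one end of a three-atom tether: a methylene, an oxygen and another methylene. C7 is the methylene end of the terminal alkene. The step as drawn is `N#CC[C:5](/[CH:2]=[CH:6]/COC[CH:1]=[CH2:7])=[CH2:4]>>N#CC[C:5]1=[CH:2][C@H:6]2COC[C@@H:1]2[CH2:7][CH2:4]1`.

As drawn, from left to right, this step is an intramolecular Diels-Alder reaction.

On paper, C6-C1 forms and C4-C7 forms in the same step. C2-C5 rises to a double bond, while C6-C2, C5-C4 and C1-C7 each drop to a single bond. The drawn product has a six-membered carbon ring fused to a five-membered ring that holds the oxygen.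

The forecaster reasoned that neither partner was electronically activated. It thought the saturated carbon of the cyanomethyl group would insulate the cyano group from the diene. It judged that the barrier would depend on these plain partners and the short tether. The forecaster argued that the tether would hold C6 and C1 close, so C6-C1 should change before C4-C7. A central transition state was expected, and the path was expected to run in one stage.

Now for the calculation. What follows is electronic energy at B3LYP-D3(BJ)/def2-SVP in the gas phase, with each barrier counted from the minimum at the reactant end of the path, wherever nothing else is named. Throughout, bond orders are Wiberg bond orders in the IAO basis.

Look at C6-C1 and C4-C7: the point at 1% of the stretch of the path in which the bonds change has an electronic energy at B3LYP-D3(BJ)/def2-SVP in the gas phase of 11.3 kcal/mol above the minimum at the reactant end of the path, with 2.63 Å for C6-C1 (bond order 0.05), 2.85 Å for C4-C7 (0.05).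

Where does the transition state lie? 46% of the stretch of the path in which the bonds change lies before the transition state. The blind forecast that the transition state would be central does not hold: the two forming bonds have made 34% of their change in bond order at the transition state, on average: by that measure (under 40% early, over 60% late) it is early; where it lies on the way, in per cent of the stretch, is another measure.

And do C6-C1 and C4-C7 change one after the other? The blind forecast that C6-C1 would change before C4-C7 along the path does not hold: along the path C4-C7 and C6-C1 change together. For the two forming bonds, C6-C1 has made half of its change by 57% of the stretch of the path in which the bonds change, and C4-C7 has made half of its change by 55% of that stretch. On the form of the path, the blind forecast that the path would run in one stage holds: along the path the bonds change in one stage.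

How high is the barrier? The calculation gives a 24.5 kcal/mol barrier in electronic energy above the minimum at the reactant end of the path at ωB97M-V/def2-TZVP//B3LYP-D3(BJ)/def2-SVP in the gas phase. Beside it stands a 20.1 kcal/mol barrier in electronic energy above the minimum at the reactant end of the path at B3LYP-D3(BJ)/def2-SVP in the gas phase. The blind forecast of 22.0 kcal/mol for the barrier in electronic energy above the minimum at the reactant end of the path at B3LYP-D3(BJ)/def2-SVP in the gas phase turned out 1.9 kcal/mol too high, which counts as a hit.

Then come C6-C1 and C4-C7 once more: the point at 96% of the stretch of the path in which the bonds change has an electronic energy at B3LYP-D3(BJ)/def2-SVP in the gas phase of 19.7 kcal/mol below the minimum at the reactant end of the path, with 1.66 Å for C6-C1 (bond order 0.90), 1.71 Å for C4-C7 (0.94). The point at 96% of that stretch is not the path's end: its energy stands 16.4 kcal/mol above the minimum at the product end of the path. For the whole step there is a -36.1 kcal/mol reaction energy in electronic energy between the minima at the two ends of the path at B3LYP-D3(BJ)/def2-SVP in the gas phase.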